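Which bonds have to be made and broken in `O=[C:1]1[CH2:4][C@:8](c2ccco2)(C(F)(F)F)[O:6]1>>O=[C:1]=[O:6].FC(F)(F)[C:8](c1ccco1)=[CH2:4]`? C4-C1 and C8-O6 break, and C4-C8 and O6-C1 each rise to a double bond. As drawn, from left to right, this step is a loss of carbon dioxide from a beta-lactone ([2+2] cycloreversion to an alkene).

What is the starting molecule? It is `O=[C:1]1[CH2:4][C@:8](c2ccco2)(C(F)(F)F)[O:6]1`, a single molecule built on a four-membered ring of C1, C4, C8 and O6. C1 is the carbonyl carbon of the lactone: it has a double bond to an oxygen outside the ring and single bonds to O6 and C4. O6 is the ring oxygen and links C1 to C8. C4 is a methylene carbon, with two hydrogens, and links C1 to C8 along the other side of the ring.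

What sits at C8? This carbon is a stereocentre and bears no hydrogen. Its four partners are O6, C4, a trifluoromethyl group and a furan ring, which is joined through the furan carbon next to the furan oxygen. Neither group has a bond on the list of changes, and the furan ring stays whole on the product side.

What do the changes leave? The four-membered ring is gone, and two molecules stand in its place. One is `O=[C:1]=[O:6]`, in which C1 bears two double bonds to oxygen, one of them to O6. The other is the alkene `[CH2:4]=[C:8](c1ccco1)C(F)(F)F`, with its new double bond between C4 and C8: C4 is now a methylene end, and C8 bears the furan ring and the trifluoromethyl group.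

Barriers from the reactant at its lowest located minimum, in electronic energy, in the gas phase, on geometries optimised at B3LYP-D3(BJ)/def2-SVP. The barrier of this step: 29.5 kcal/mol at B3LYP-D3(BJ)/def2-SVP; 39.0 kcal/mol at ωB97M-V/def2-TZVP; the move, +9.5 kcal/mol. In its class, 166 steps computed alike, the same change comes to +6.4 kcal/mol in the median and to between +4.3 kcal/mol and +8.0 kcal/mol in eight of ten: this step lies over the upper end of that span. Add the class's median to a barrier at B3LYP-D3(BJ)/def2-SVP: in eight of ten or more of these steps the sum lay within 2.1 kcal/mol of the barrier at ωB97M-V/def2-TZVP; on a next step of the class allow for as much. Tried on this step: 35.9 kcal/mol expected, 39.0 kcal/mol found at ωB97M-V/def2-TZVP: off by 3.1 kcal/mol, outside the allowance.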